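`CC(=O)OC[c:10]1[c:11]([O:5][CH2:3][CH:12]=[CH2:9])[cH:1][cH:7][cH:4][cH:2]1`

Start with the drawing. O5 sits on ring carbon C11 and carries the allyl chain through C3, with C9 as the methylene end of that chain. The two ring neighbours of C11 differ: C10 bears the acetoxymethyl group, and C1 bears only a hydrogen.

The step as drawn is `CC(=O)OC[c:10]1[c:11]([O:5][CH2:3][CH:12]=[CH2:9])[cH:1][cH:7][cH:4][cH:2]1>>CC(=O)OC[C:10]1=[CH:2][CH:4]=[CH:7][C@@H:1]([CH2:9][CH:12]=[CH2:3])[C:11]1=[O:5]`.

As drawn, from left to right, this step is a Claisen-type [3,3]-sigmatropic rearrangement of an allyl vinyl or allyl aryl ether, sulfide or amine.

Reading across the arrow: C1-C9 forms and O5-C3 breaks. C11-O5 rises to a double bond, C3-C12 rises to a double bond, and C12-C9 drops to a single bond. C1 ends up holding a hydrogen and the relocated allyl chain, and the benzene ring has become a cyclohexadienone. Six of the labelled atoms form a ring at the transition state, in a chair.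

Now what to anticipate from the structures alone. The forecaster reasoned that the ring would give up part of its aromatic character at the transition state. The forecaster argued that the group on C10 would matter little because C10 was not the reacting carbon. The forecaster assumed that the unsubstituted allyl chain would bring no special effect at C3 or C9. For the end point, the forecaster thought that the strong carbonyl bond and the new carbon-carbon bond would roughly make up for the loss of the ring, and it expected the dienone to end somewhat above the ether. The forecaster reasoned that the group on C10 would add a small penalty next to the carbonyl.

Now the height of the climb. What follows is electronic energy at ωB97M-V/def2-TZVP on geometries from B3LYP-D3(BJ)/def2-SVP in the gas phase wherever nothing else is named, with each barrier counted from the reactant at its lowest located minimum.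

The calculation gives a barrier of 38.2 kcal/mol in electronic energy above the reactant at its lowest located minimum at ωB97M-V/def2-TZVP//B3LYP-D3(BJ)/def2-SVP in the gas phase.

Concerning the climb, the blind forecast of 33.0 kcal/mol for the barrier in electronic energy above the reactant at its lowest located minimum at ωB97M-V/def2-TZVP//B3LYP-D3(BJ)/def2-SVP in the gas phase came out 5.2 kcal/mol too low.

Next, the kinds of energy. Zero-point energy is the vibrational energy that a molecule keeps even in its lowest vibrational state. With that term included, the saddle point stands at a barrier of 37.1 kcal/mol in electronic energy with zero-point energy above the reactant at its lowest located minimum at ωB97M-V/def2-TZVP//B3LYP-D3(BJ)/def2-SVP in the gas phase.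

Enthalpy comes next, with a barrier of 36.7 kcal/mol in enthalpy above the reactant at its lowest located minimum at ωB97M-V/def2-TZVP//B3LYP-D3(BJ)/def2-SVP in the gas phase.

Free energy arrives at a barrier of 38.0 kcal/mol in free energy (harmonic, 1 atm) above the reactant at its lowest located minimum at ωB97M-V/def2-TZVP//B3LYP-D3(BJ)/def2-SVP in the gas phase.

Going from electronic energy to free energy (harmonic, 1 atm) at B3LYP-D3(BJ)/def2-SVP in the gas phase moves the barrier, counted from the reactant at its lowest located minimum, by 0.2 kcal/mol, which counts as about the same.

Treating the low modes differently gives a barrier of 37.8 kcal/mol in free energy (low modes after Grimme, 1 atm) above the reactant at its lowest located minimum at ωB97M-V/def2-TZVP//B3LYP-D3(BJ)/def2-SVP in the gas phase.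

Changing the standard state gives a barrier of 38.0 kcal/mol in free energy (harmonic, 1 M) above the reactant at its lowest located minimum at ωB97M-V/def2-TZVP//B3LYP-D3(BJ)/def2-SVP in the gas phase.

The same change with the low modes treated after Grimme gives a barrier of 37.8 kcal/mol in free energy (low modes after Grimme, 1 M) above the reactant at its lowest located minimum at ωB97M-V/def2-TZVP//B3LYP-D3(BJ)/def2-SVP in the gas phase.

Then the starting point of the count. The minimum at the reactant end of the path is a zero of its own, and from there the calculation has a barrier of 36.5 kcal/mol in electronic energy above the minimum at the reactant end of the path at ωB97M-V/def2-TZVP//B3LYP-D3(BJ)/def2-SVP in the gas phase.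

Last, where the step leads. The path ends with an 8.2 kcal/mol reaction energy in electronic energy between the minima at the two ends of the path at ωB97M-V/def2-TZVP//B3LYP-D3(BJ)/def2-SVP in the gas phase.

The step also carries a 9.7 kcal/mol reaction energy in electronic energy between the minima at the two ends of the path at B3LYP-D3(BJ)/def2-SVP in the gas phase.

The two sides show an 8.3 kcal/mol reaction energy in electronic energy between the separate, relaxed molecules of the two sides at ωB97M-V/def2-TZVP//B3LYP-D3(BJ)/def2-SVP in the gas phase.

The blind forecast of 3.0 kcal/mol for the reaction energy in electronic energy between the separate, relaxed molecules of the two sides at ωB97M-V/def2-TZVP//B3LYP-D3(BJ)/def2-SVP in the gas phase came out 5.3 kcal/mol too low.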